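Four bonds to settle in `C[C:8]1=[CH:10][CH2:3][CH2:4][CH:9]=[C:11]1F.O=C1OC(=O)[CH:6]=[CH:13]1>>C[c:8]1[cH:10][cH:3][cH:4][cH:9][c:11]1F.O=C1OC(=O)[CH2:6][CH2:13]1`. H3-C13 and H4-C6 have to form; H3-C3 and C4-H4 have to break.

I read the left side. `C[C:8]1=[CH:10][CH2:3][CH2:4][CH:9]=[C:11]1F` is a six-membered ring with a methyl group on C8 and a fluorine on C11. C8 is double-bonded to C10, and C9 to C11. C3 and C4 are neighbours, the two saturated ring carbons, and each gives up one hydrogen: H3 from C3, H4 from C4. The partner `O=C1[CH:13]=[CH:6]C(=O)O1` is a five-membered ring with one ring oxygen and two carbonyl groups. C6 and C13 are its two alkene carbons. H3 goes to C13 and H4 goes to C6. C13-C6 drops to a single bond.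

Now the right side. `C[c:8]1[cH:10][cH:3][cH:4][cH:9][c:11]1F` has a benzene ring, with the methyl group and the fluorine still in place. C3-C4 gains double-bond character, and so do C3-C10 and C4-C9. I count no carbon-carbon bond made or broken.

As drawn, from left to right, this step is a transfer of two hydrogens from a dihydroarene to an alkene, drawn as one step.

The drawing ends there, and it gives me no heights. How high is the saddle point above the separated molecules? How far does that height differ from one level to another? What energy lies between the two sides? I take the saddle point and the minima on both sides as optimised at B3LYP-D3(BJ)/def2-SVP. Every other level is a single point on those geometries.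

Before I write any energy, I fix the terms: what follows is electronic energy at B3LYP-D3(BJ)/def2-SVP in the gas phase, with each barrier counted from the separated molecules, wherever nothing else is named.

I want the shifts before the barriers. I take the two levels that share a functional, one basis set after the other, and then the remaining level.

From B3LYP-D3(BJ)/def2-SVP to M06-2X/6-31G(d)//B3LYP-D3(BJ)/def2-SVP the barrier, counted from the separated molecules, rises by 8.7 kcal/mol; both barriers are in electronic energy in the gas phase.

Now I keep the functional's name and change the basis set.

From B3LYP-D3(BJ)/def2-SVP to M06-2X/def2-TZVP//B3LYP-D3(BJ)/def2-SVP the barrier, counted from the separated molecules, rises by 10.7 kcal/mol; both barriers are in electronic energy in the gas phase.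

The remaining level is next.

From B3LYP-D3(BJ)/def2-SVP to ωB97X-D/6-311+G(d,p)//B3LYP-D3(BJ)/def2-SVP the barrier, counted from the separated molecules, rises by 7.5 kcal/mol; both barriers are in electronic energy in the gas phase.

Those are differences. I still need the barriers themselves, in the same order.

One set of structures, the saddle point and the minima on both sides as optimised at B3LYP-D3(BJ)/def2-SVP, gives a barrier in electronic energy above the separated molecules in the gas phase of 16.3 kcal/mol at B3LYP-D3(BJ)/def2-SVP, 25.0 kcal/mol at M06-2X/6-31G(d), 27.0 kcal/mol at M06-2X/def2-TZVP and 23.8 kcal/mol at ωB97X-D/6-311+G(d,p).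

One question is left, the energy between the two sides. I go through the same levels again, starting from the geometry's own.

The step carries a -39.1 kcal/mol reaction energy between the separate, relaxed molecules of the two sides, in electronic energy at B3LYP-D3(BJ)/def2-SVP in the gas phase. Then comes a -39.0 kcal/mol reaction energy between the separate, relaxed molecules of the two sides, in electronic energy at M06-2X/6-31G(d)//B3LYP-D3(BJ)/def2-SVP in the gas phase. Next I write down a -38.5 kcal/mol reaction energy between the separate, relaxed molecules of the two sides, in electronic energy at M06-2X/def2-TZVP//B3LYP-D3(BJ)/def2-SVP in the gas phase. I close with a -39.1 kcal/mol reaction energy between the separate, relaxed molecules of the two sides, in electronic energy at ωB97X-D/6-311+G(d,p)//B3LYP-D3(BJ)/def2-SVP in the gas phase.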